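`CC(C)[C@:6](C1OCCO1)([C:3](=[O:7])[O-:2])[N+:1]([O-])=[O:5]`

Start with what you can read off the drawing. C6 carries four groups: an isopropyl group, a dioxolane ring, a nitro group through N1 and a carboxylate group through C3. Here is the step as drawn: `CC(C)[C@:6](C1OCCO1)([C:3](=[O:7])[O-:2])[N+:1]([O-])=[O:5]>>CC(C)/[C:6](C1OCCO1)=[N+:1](\[O-])[O-:5].[C:3](=[O:7])=[O:2]`. As drawn, from left to right, this step is a loss of carbon dioxide from a nitroacetate anion.

Which bonds have to change? One bond breaks as drawn, C3-C6, and no new bond forms between separate atoms. C3 leaves with O2 and O7 as carbon dioxide, so O2-C3 rises to a double bond. In the fragment that stays, C6-N1 gains double-bond character and N1-O5 drops to a single bond. Both oxygens on N1 are now drawn with a negative charge.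

What would you expect from these structures alone? The forecaster reasoned that the electron pair left on C6 would flow into the nitro group. It thought the transition state should already enjoy much of that stabilisation. The forecaster expected a barrier clearly below that of an unactivated carboxylate, but it also reasoned that a full carbon-carbon bond must be broken. For the geometry, the forecaster argued that the fragment on C6 should be well developed as a carbanion before the nitro group could take the charge.

So how long is the breaking bond at the saddle point? The optimised structures have a C3-C6 distance of 1.60 Å at the reactant end of the path and a C3-C6 distance of 2.24 Å at the transition state. The forecast of 2.10 Å for C3-C6 came out 0.14 Å too short, which counts as a hit.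

How far along is that bond on its way to breaking? The charges are IAO charges and the bond orders are of Wiberg's kind, in the IAO basis, at B3LYP-D3(BJ)/ma-def2-SVP (with p functions on hydrogen). On that scale, C3-C6 has covered 70% of the way to its product bond order at the transition state. The saddle point shows C3-C6 with a bond order of 0.26, C6-N1 with a bond order of 1.20 and N1-O5 with a bond order of 1.30. Where does this place the transition state on the path? The saddle point is late, and the path has a single stage.

Now, how high is the climb? What follows is electronic energy at ωB97M-V/def2-TZVP on geometries from B3LYP-D3(BJ)/ma-def2-SVP (with p functions on hydrogen) in a conductor-like polarizable continuum model of water, with each barrier counted from the reactant at its lowest located minimum, wherever nothing else is named; the geometries were optimised in that medium too. The calculation gives a 16.0 kcal/mol barrier in electronic energy above the reactant at its lowest located minimum at ωB97M-V/def2-TZVP//B3LYP-D3(BJ)/ma-def2-SVP (with p functions on hydrogen) in a conductor-like polarizable continuum model of water. The blind forecast of 19.0 kcal/mol for the barrier in electronic energy above the reactant at its lowest located minimum at ωB97M-V/def2-TZVP//B3LYP-D3(BJ)/ma-def2-SVP (with p functions on hydrogen) in a conductor-like polarizable continuum model of water came out 3.0 kcal/mol too high. What does the continuum do to that climb? Going from the gas phase to a conductor-like polarizable continuum model of water at B3LYP-D3(BJ)/ma-def2-SVP (with p functions on hydrogen), both on the geometries optimised in a conductor-like polarizable continuum model of water, in electronic energy, raises the barrier, counted from the reactant at its lowest located minimum, by 8.0 kcal/mol. And where does the step end? It closes with a reaction energy that comes to 11.0 kcal/mol in electronic energy between the separate, relaxed molecules of the two sides at ωB97M-V/def2-TZVP//B3LYP-D3(BJ)/ma-def2-SVP (with p functions on hydrogen) in a conductor-like polarizable continuum model of water.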